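Look at what sits around the carbonyl carbon in `C[C@H:8]1[CH:2]=[C:3](c2ccc(C#N)cc2)[CH2:5][C:4]1=[O:1]>>C/[CH:8]=[CH:2]/[C:3](c1ccc(C#N)cc1)=[CH2:5].[C-:4]#[O+:1]`: C4 carries O1 and has two ring neighbours, C8 with a methyl group and one hydrogen, and C5, a methylene carbon. As drawn, from left to right, this step is a cheletropic loss of carbon monoxide from a cyclic ketone to a diene.

What is the molecule on the left? It is a five-membered cyclic ketone with one double bond in the ring. That double bond runs between C2 and C3. C2 carries a hydrogen, and C3 carries a benzene ring with a cyano group in the para position. C8 is a stereocentre, drawn with a defined configuration.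

And on the right? Two molecules stand there. One is carbon monoxide, made of C4 and O1 alone, drawn with a formal negative charge on C4 and a formal positive charge on O1. The other is an open-chain diene whose four chain carbons run C8, C2, C3, C5, with the methyl group at the C8 end and a methylene end at C5.

Which bonds are gone? C8-C4 and C5-C4 both break, so C4 has O1 as its only partner and the ring opens. Which bonds are new? No new pair of atoms is joined, and the change lies in the drawn bond orders. C8-C2 rises to a double bond, drawn trans, and C3-C5 rises to a double bond. C2-C3 drops to a single bond, and C4-O1 rises to a triple bond.

The energies are electronic, in the gas phase; each reaction energy is taken between the separate, relaxed molecules of the two sides; one set of geometries, optimised at B3LYP-D3(BJ)/def2-SVP, serves both levels. For this step the calculation gives a reaction energy of 23.3 kcal/mol at M06-2X/def2-TZVP and of 24.4 kcal/mol at ωB97M-V/def2-TZVP: a shift of +1.1 kcal/mol. In this class, with 454 steps counted, the shift has its median at +1.8 kcal/mol; +1.0 kcal/mol to +2.6 kcal/mol holds eight of ten; this step, one of those counted, lies inside that span. Given a further step of the class, the estimate of the reaction energy at ωB97M-V/def2-TZVP is the value at M06-2X/def2-TZVP plus 1.8 kcal/mol, with a margin of 0.8 kcal/mol, as far as that span reaches from the median; such a margin covers the move from one level to the other and says nothing of the error left at the second. This step by the rule: 23.3 kcal/mol plus 1.8 kcal/mol comes to 25.1 kcal/mol; at ωB97M-V/def2-TZVP the calculation gives 24.4 kcal/mol, 0.7 kcal/mol away, inside the margin.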